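Study notes: one saddle point, several barriers. In the reactant `C[C:5](=[CH2:2])[N-:7][N+:6]#[C:8]c1ccoc1`, C5 carries a methyl group and a methylene end, C2, joined to it by a double bond. C5 is also bonded to N7, which bears the formal negative charge. N6 bears the formal positive charge and is triple-bonded to C8, and C8 carries a furan ring through one of that ring's carbons. The reaction as drawn is `C[C:5](=[CH2:2])[N-:7][N+:6]#[C:8]c1ccoc1>>C[C:5]1=[N:7][N:6]=[C:8](c2ccoc2)[CH2:2]1`. C8 and C2 are the two ends of this chain, and C8-C2 forms. C5-C2 drops to a single bond, N7-C5 rises to a double bond, and C8-N6 goes from triple to double as drawn. The product `C[C:5]1=[N:7][N:6]=[C:8](c2ccoc2)[CH2:2]1` has a five-membered ring. The furan ring stays on C8 and the methyl group on C5. The step drawn here, read from left to right, is a 1,5-electrocyclisation of an N-vinyl nitrile imine.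

How high is the climb to the saddle point, which kinds of energy can name that climb, and from which zero is it counted? For these notes, the level is ωB97M-V/def2-TZVP//B3LYP-D3(BJ)/def2-SVP in the gas phase and the energies are given in electronic energy, unless something else is named; a barrier is counted from the reactant at its lowest located minimum. The calculation puts the ring closure at a 12.9 kcal/mol barrier in electronic energy above the reactant at its lowest located minimum at ωB97M-V/def2-TZVP//B3LYP-D3(BJ)/def2-SVP in the gas phase.

Now the kinds of energy, one at a time. Zero-point energy is the vibrational energy that a molecule keeps even in its lowest vibrational state. With that term, the closure has a 12.1 kcal/mol barrier in electronic energy with zero-point energy above the reactant at its lowest located minimum at ωB97M-V/def2-TZVP//B3LYP-D3(BJ)/def2-SVP in the gas phase. Enthalpy comes next, with an 11.5 kcal/mol barrier in enthalpy above the reactant at its lowest located minimum at ωB97M-V/def2-TZVP//B3LYP-D3(BJ)/def2-SVP in the gas phase. Counted as a shift, at B3LYP-D3(BJ)/def2-SVP in the gas phase, enthalpy in place of electronic energy lowers the barrier, counted from the reactant at its lowest located minimum, by 1.4 kcal/mol. Free energy then appears as a 13.3 kcal/mol barrier in free energy (harmonic, 1 atm) above the reactant at its lowest located minimum at ωB97M-V/def2-TZVP//B3LYP-D3(BJ)/def2-SVP in the gas phase. The treatment of the low modes brings a 12.7 kcal/mol barrier in free energy (low modes after Grimme, 1 atm) above the reactant at its lowest located minimum at ωB97M-V/def2-TZVP//B3LYP-D3(BJ)/def2-SVP in the gas phase. The standard state is the last switch, giving a 13.3 kcal/mol barrier in free energy (harmonic, 1 M) above the reactant at its lowest located minimum at ωB97M-V/def2-TZVP//B3LYP-D3(BJ)/def2-SVP in the gas phase and a 12.7 kcal/mol barrier in free energy (low modes after Grimme, 1 M) above the reactant at its lowest located minimum at ωB97M-V/def2-TZVP//B3LYP-D3(BJ)/def2-SVP in the gas phase.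

Next, the zero. Only one molecule reacts here, so the choice lies between its minima. The minimum at the reactant end of the path is a starting point of its own, and counted from it the climb comes out as a 12.9 kcal/mol barrier in electronic energy above the minimum at the reactant end of the path at ωB97M-V/def2-TZVP//B3LYP-D3(BJ)/def2-SVP in the gas phase.

Last, where the step leads, which is the ring. The closure shows a reaction energy in electronic energy between the minima at the two ends of the path at B3LYP-D3(BJ)/def2-SVP in the gas phase that comes to -40.7 kcal/mol. The step has a reaction energy in electronic energy between the minima at the two ends of the path at ωB97M-V/def2-TZVP//B3LYP-D3(BJ)/def2-SVP in the gas phase that comes to -51.7 kcal/mol.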